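Which bonds change in the step `CC(C)(CN)[CH2:5][CH:6]=O>>CC(C)(CN)[CH:5]=[C:6]=O.[H][H]`, and what margin does this step give for a further one of its class?

The bonds change in a ring of four atoms at the saddle point: C5, C6, H6 and H5. A class here gathers steps in which the same bonds change; in this step a hydrogen-hydrogen bond forms, two carbon-hydrogen bonds break and a carbon-carbon single bond becomes a double bond; its fellow members are steps that start from one molecule, from two public data sets, recomputed here. Membership goes by the changing bonds and by which of them share an atom, not by what else the molecule bears; the largest member has 9 non-hydrogen atoms.

The reactant `CC(C)(CN)[CH2:5][CH:6]=O` is an open chain of four carbons that ends in an aldehyde group at C6, with the methylene carbon C5 next to it. On its other side, C5 is bonded to a quaternary carbon that bears two methyl groups and an aminomethyl group, whose primary amine nitrogen stands two bonds from that carbon. C6 bears the aldehyde oxygen, C5 and H6. C5 bears C6, the quaternary carbon, H5 and a second hydrogen that carries no label. The two reacting hydrogens therefore stand on neighbouring carbons. C5-H5 breaks, C6-H6 breaks and H5-H6 forms, which gives the diatomic product `[H][H]`. C5-C6 rises to a double bond. New in `CC(C)([CH:5]=[C:6]=O)CN` is the ketene unit: C5 now bears one hydrogen and the quaternary carbon beside its double bond to C6, and C6 now bears C5 and the oxygen alone.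

B3LYP-D3(BJ)/def2-SVP for energies, geometries and harmonic frequencies alike, an ideal gas at 298.15 K and 1 atm; in this class one molecule passes through the saddle point, and barriers count from the minimum at the reactant end of the path. To reach a free energy of activation the electronic barrier is corrected for zero-point energy, for thermal enthalpy and, through minus the temperature times its change, for entropy. The electronic barrier of this step, 83.6 kcal/mol, becomes 78.5 kcal/mol in free energy: the correction amounts to -5.1 kcal/mol. 87 steps of the class are counted: their median correction is -6.6 kcal/mol, and four of five run from -7.8 kcal/mol to -5.6 kcal/mol; this step's correction lies over that range. To estimate a further step of this class, take 6.6 kcal/mol off its electronic barrier and expect to be within 1.2 kcal/mol, as for at least four in five counted steps. Applied here the rule yields 77.0 kcal/mol, the calculation 78.5 kcal/mol; that leaves 1.5 kcal/mol, which is outside the margin.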